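`FC(F)(F)c1ccc([C:3]2=[CH:7][C@H:6]3O[C@@H:2]2[CH:4]=[CH:5]3)cc1`

I start with what sits on the reacting atoms. C2 and C6 are bridgeheads, and the oxygen bridges them. C3 stands next to C2 and carries the trifluoromethylphenyl ring. C7 stands next to C6 and carries a hydrogen. C3 and C7 share a double bond. C4 and C5 share the other one, with C4 bonded to C2 and C5 bonded to C6. Here is the step as drawn: `FC(F)(F)c1ccc([C:3]2=[CH:7][C@H:6]3O[C@@H:2]2[CH:4]=[CH:5]3)cc1>>FC(F)(F)c1ccc(-[c:3]2[cH:7][cH:6]o[cH:2]2)cc1.[CH:5]#[CH:4]`. As drawn, from left to right, this step is a retro-Diels-Alder loss of an alkyne from a 7-oxanorbornadiene to a furan. So two bonds must break: C6-C5 and C2-C4. C4 and C5 leave with their hydrogens as acetylene. The ring of C2, C3, C7, C6 and the oxygen stays behind as the furan.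

I turn to what a forecaster reasoned from these structures. The forecaster reasoned that the two breaking bonds were electronically alike. It reasoned that the motion would run through one transition state, with no intermediate. It expected C2-C4 to stretch before C6-C5, by a small margin. The forecaster argued that C2 sat directly on the aryl-bearing C3, so C2-C4 should give way a little sooner. The transition state should sit near the middle of the path. The forecaster expected the furan to be forming already as the bonds lengthened, so the climb should be relatively easy.

Now I follow the path from the reactant end. I fix my terms: unless something else is named, an energy here is an electronic energy at B3LYP-D3(BJ)/def2-SVP in the gas phase, and a barrier is counted from the minimum at the reactant end of the path. By bond order is meant the Wiberg bond order in the IAO basis. I start the walk with C6-C5 and C2-C4. 3% into the stretch of the path in which the bonds change, the electronic energy at B3LYP-D3(BJ)/def2-SVP in the gas phase stands at 5.8 kcal/mol above the minimum at the reactant end of the path; C6-C5 is 1.71 Å long (bond order 0.89), C2-C4 is 1.62 Å long (0.92).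

Where does the transition state lie? The transition state comes at 52% of the stretch of the path in which the bonds change. The blind forecast that the transition state would be central holds: judged by how far the bond changes have come, the transition state is central.

I keep to the same two bonds. In what sequence do they change? C6-C5 is half changed at 43% of the stretch of the path in which the bonds change, and C2-C4 is half changed at 48% of that stretch. The blind forecast that C2-C4 would change before C6-C5 along the path stays open: the calculation does not settle it.

How high is the barrier? The calculation gives a 36.8 kcal/mol barrier in electronic energy above the minimum at the reactant end of the path at B3LYP-D3(BJ)/def2-SVP in the gas phase. Beside it stands a 41.6 kcal/mol barrier in electronic energy above the minimum at the reactant end of the path at ωB97M-V/def2-TZVP//B3LYP-D3(BJ)/def2-SVP in the gas phase. On the height: the blind forecast of 29.0 kcal/mol for the barrier in electronic energy above the minimum at the reactant end of the path at B3LYP-D3(BJ)/def2-SVP in the gas phase came out 7.8 kcal/mol too low. As for the shape of the climb, the blind forecast that the path would run in one stage holds: the path has a single stage.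

I go back to C6-C5 and C2-C4 at the top. 52% into the stretch of the path in which the bonds change, the electronic energy at B3LYP-D3(BJ)/def2-SVP in the gas phase stands at 36.8 kcal/mol above the minimum at the reactant end of the path; C6-C5 is 2.23 Å long (bond order 0.36), C2-C4 is 2.09 Å long (0.42). The point at 52% of that stretch is not the path's end: its energy stands 26.2 kcal/mol above the minimum at the product end of the path. Last comes a reaction energy of 10.6 kcal/mol in electronic energy between the minima at the two ends of the path at B3LYP-D3(BJ)/def2-SVP in the gas phase.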